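Start with the bonds to be made and broken, and read them off the drawn reaction: `CC(C)C[C:10]([C:6](C)=[O:8])=[C:7]=[O:3].[CH2:4]=[O:1]>>CC(C)C[C:10]1=[C:6](C)[O:8][CH2:4][O:1][C:7]1=[O:3]`. The step drawn here, read from left to right, is a [4+2] cycloaddition of an alpha-oxoketene with a carbonyl compound to a 1,3-dioxin-4-one. The left side holds two molecules. One is the alpha-oxoketene, in which C10 is double-bonded to the ketene carbon C7, and C7 is double-bonded to O3. C10 also carries the ketone carbon C6 and an isobutyl group, attached through its methylene end. C6 bears a methyl group and is double-bonded to O8. The other molecule is formaldehyde, with C4 double-bonded to O1 and two hydrogens on C4. The right side holds one molecule with a six-membered ring. Two bonds form: O8-C4 and C7-O1. Going round the ring, the atoms are C10, C6, O8, C4, O1 and C7. No pair of bonded atoms comes apart. Instead, C4-O1 drops to a single bond, O8-C6 drops to a single bond, and C10-C7 drops to a single bond, while C6-C10 rises to a double bond. In the product, C4 stands between the ring oxygens O8 and O1, and C7 carries both O1 and O3. A reaction energy is the difference between the separate, relaxed molecules of the two sides; the comparison is of electronic energies in the gas phase; one set of geometries, optimised at B3LYP-D3(BJ)/def2-SVP, serves both levels. This step's reaction energy is -38.1 kcal/mol at M06-2X/def2-TZVP and -36.0 kcal/mol at ωB97M-V/def2-TZVP; that is a shift of +2.1 kcal/mol. In this class, with 473 steps counted, the median shift is +1.9 kcal/mol, with eight of ten between +1.2 kcal/mol and +2.5 kcal/mol; this step, one of those counted, lies inside that span. Given a further step of the class, the estimate of the reaction energy at ωB97M-V/def2-TZVP is the value at M06-2X/def2-TZVP plus 1.9 kcal/mol; 0.7 kcal/mol is the margin, that span's farthest reach from its median; such a margin covers the move from one level to the other and says nothing of the error left at the second. Worked on this step, -38.1 kcal/mol plus 1.9 kcal/mol makes -36.2 kcal/mol, where ωB97M-V/def2-TZVP gives -36.0 kcal/mol; the two values lie 0.2 kcal/mol apart, inside the margin.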